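What could the forecaster see? Only the drawn structures, the list of bonds that change, and the method. It saw no number. I want to keep that line clear before I go on.

I read the structures myself. The reactants are `CC=O` and `CCNN`. The product is one molecule, `CCO[C@H](C)NN`. With labels the step is `C[CH:2]=[O:1].C[CH2:4][NH:7]N>>C[C@@H:2]([O:1][CH2:4]C)[NH:7]N`. N7-C2 forms. C4-O1 forms. C4-N7 breaks. C2, O1, C4 and N7 are the reacting atoms, so they make a ring of four atoms at the saddle point. Between the pictures the ethyl group changes its partner, nitrogen in the reactant and oxygen in the product.

Now the forecaster's reasoning, kept short. The forecaster pictured a single four-centre motion. It reasoned that O1 would have to reach the saturated carbon C4 from roughly the side where N7 sits. It thought that the new bond would be poorly aligned. It argued that the carbonyl pi bond would have to open in the same motion. On barrier height, the forecaster expected a value well above that of a plain nucleophilic addition. The forecaster judged that the neighbouring groups would do little to help. It reasoned that the bonds traded on the two sides should roughly balance. From that balance and from an even four-centre geometry, it expected a central transition state. It guessed that both N7-C2 and C4-N7 would be stretched to partial-bond distances there.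

That is the expectation. Now I look at the saddle point itself. I take geometry before anything else. The calculation gives 1.51 Å for N7-C2 and 2.19 Å for C4-O1 and 2.18 Å for C4-N7 at the transition state.

Next I ask how far each bond has come. A word on terms: by bond order is meant the Wiberg bond order in the IAO basis, by charge the IAO charge, at B3LYP-D3(BJ)/def2-SVP on the data set's geometries. On the bond from nitrogen to the carbonyl carbon: N7-C2 has made 88% of its change in bond order at the transition state. On the two bonds at the migrating carbon: C4-N7 has made 62% of its change in bond order, and C4-O1 has made 41% of its change in bond order. For the set as a whole, on average the three forming and breaking bonds stand at 64% of their change in bond order. The old carbonyl bond is there too, and the calculation gives a bond order of 1.15 for C2-O1.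

Now I need energies, and a convention for them: unless something else is named, an energy here is an electronic energy at B3LYP-D3/TZVP in the gas phase, and a barrier is counted from the separate reactants, each as the data set optimised it on its own. The energies are the RGD1 data set's own, at B3LYP-D3/TZVP; the set assigned the saddle point to this reaction with a trained classifier and reports no path followed from it at a DFT level; bond orders and charges are ours, at B3LYP-D3(BJ)/def2-SVP on the data set's geometries. For the forward direction the calculation gives a barrier of 57.7 kcal/mol in electronic energy at B3LYP-D3/TZVP in the gas phase (above the separate reactants, each as the data set optimised it on its own). For the balance of the two sides it gives a reaction energy of -8.0 kcal/mol in electronic energy at B3LYP-D3/TZVP in the gas phase (between the molecules of the two sides, each as the data set optimised it on its own). At this level, and from the separate reactants, the calculation puts the step further downhill than the rough balance that was forecast. For the way back it gives a reverse barrier of 65.7 kcal/mol in electronic energy at B3LYP-D3/TZVP in the gas phase (above the product as the data set optimised it on its own).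

Now the verdicts, one item at a time. On the energy: the blind forecast of 55.0 kcal/mol for the barrier in electronic energy at B3LYP-D3/TZVP in the gas phase (above the separate reactants, each as the data set optimised it on its own) came out 2.7 kcal/mol too low. On the forming bond at nitrogen: the blind forecast of 1.90 Å for N7-C2 at the transition state came out 0.39 Å too long. On the breaking bond: the forecast of 2.00 Å for C4-N7 came out 0.18 Å too short. On the look of the saddle point: the blind forecast that the transition state would be central does not hold: the transition state is late.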